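`Fc1ccc([C:1]#[N+:5][O-:3])cc1.FC(F)(F)[C:2]#[CH:7]>>Fc1ccc(-[c:1]2[n:5][o:3][cH:7][c:2]2C(F)(F)F)cc1`

`Fc1ccc([C:1]#[N+:5][O-:3])cc1.Cl[C:2]#[CH:7]>>Fc1ccc(-[c:1]2[n:5][o:3][cH:7][c:2]2Cl)cc1`

Taken from left to right as drawn, each of the two reactions is a 1,3-dipolar cycloaddition of a nitrile oxide to an alkyne.

Both reactions share one left-hand molecule, the nitrile oxide `Fc1ccc([C:1]#[N+:5][O-:3])cc1`. Its benzene ring carries fluorine on one carbon and, on the opposite carbon, C1, which is triple-bonded to N5; N5 bears a positive formal charge and is singly bonded to O3, which bears a negative one. The other left-hand molecule is in each case a terminal alkyne, with a triple bond between C2 and C7 and a hydrogen on C7: `FC(F)(F)[C:2]#[CH:7]` in the trifluoromethyl member, `Cl[C:2]#[CH:7]` in the chloro member. The right-hand side is a single molecule, `Fc1ccc(-[c:1]2[n:5][o:3][cH:7][c:2]2C(F)(F)F)cc1` in the trifluoromethyl member and `Fc1ccc(-[c:1]2[n:5][o:3][cH:7][c:2]2Cl)cc1` in the chloro member. Its new ring has five atoms, running C1, N5, O3, C7, C2 and back to C1. The right-hand side has two bonds that the left-hand side has not: C1-C2 and O3-C7. Gone are the triple bonds between C1 and N5 and between C2 and C7; each of these atom pairs is joined by a double bond in the ring. The formal charges on N5 and O3 are gone as well. The one group that changes between the members stands on C2: a trifluoromethyl group, attached through its carbon, in the trifluoromethyl member, and a chlorine atom in the chloro member. On the left-hand side it sits on the alkyne carbon C2, on the right-hand side on the same atom, now a ring carbon between C1 and C7. C2 is itself one of the atoms whose bonds change.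

The same structures, those optimised in the gas phase, are used in both media; lower means further towards the negative; at 1.0 kcal/mol or less apart, two reaction energies are too close to call; the four reaction energies are electronic energies, computed at B3LYP-D3(BJ)/def2-SVP; a reaction energy is, for both members, the difference between the separate, relaxed molecules of the two sides, left-hand side subtracted from right-hand side. In the gas phase the trifluoromethyl member shows a reaction energy of -86.0 kcal/mol, the chloro member one of -83.2 kcal/mol; the trifluoromethyl member's reaction energy is the lower of the two, by 2.8 kcal/mol. In a conductor-like polarizable continuum model of toluene, -84.8 kcal/mol is computed as the reaction energy of the trifluoromethyl member, -82.2 kcal/mol as that of the chloro member; the trifluoromethyl member's reaction energy is the lower of the two, by 2.6 kcal/mol. The difference, the chloro member's reaction energy less the trifluoromethyl member's, is what a formal exchange would cost or give: the chloro member's reaction forwards together with the trifluoromethyl member's backwards. Putting the conductor-like model of toluene in place of the gas phase shifts the trifluoromethyl member's reaction energy by +1.2 kcal/mol and the chloro member's by +1.0 kcal/mol; the difference between the two changes by 0.2 kcal/mol, from +2.8 kcal/mol to +2.6 kcal/mol. In this class, where 245 pairs of 172 reactions are counted, this change of medium shifts a reaction energy by 1.2 kcal/mol and the difference within a pair by 0.2 kcal/mol, median sizes; in eight pairs out of ten the difference changes by at most 0.4 kcal/mol; for the 156 pairs that can be ranked in the gas phase, the ranking in the conductor-like model of toluene is the same in 147, reversed in none and too close to call in 9; this pair is one of the pairs counted for the class. If a further pair from the class is to be judged, the difference in the gas phase serves as the estimate in the conductor-like model of toluene, to within 0.4 kcal/mol eight times out of ten; the lower member stays the lower in 147 of 156 pairs that can be ranked; single reaction energies are shifted at least twice as much, 1.2 kcal/mol against 0.2 kcal/mol in the median; agreement between the two settings is counted; the accuracy of the continuum model is a separate matter. This pair: a change of 0.2 kcal/mol in the difference, within the 0.4 kcal/mol that covers eight pairs in ten; and the trifluoromethyl member keeps the lower reaction energy from the gas phase to the conductor-like model of toluene.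

How often such an estimate holds was counted on some computed cases of the class; for further cases it may hold less often.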